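`O=[C:9]=[CH:5]F.CC(C)[CH:2]=[O:8]>>CC(C)[C@H:2]1[C@H:5](F)[C:9](=O)[O:8]1`

`C[CH:5]=[C:9]=O.CC(C)[CH:2]=[O:8]>>CC(C)[C@H:2]1[C@H:5](C)[C:9](=O)[O:8]1`

Taken from left to right as drawn, the one reaction is a [2+2] cycloaddition of a ketene with a carbonyl compound to a beta-lactone and so is the other.

The single change between the two reactions is the group on C5: a fluorine atom in the fluoro member, a methyl group in the methyl member. The left-hand side of each reaction holds two separate molecules. One is a ketene, with C5 double-bonded to C9. The other is a carbonyl compound, with C2 double-bonded to O8 and an isopropyl group on C2. The right-hand side of each holds one molecule, a beta-lactone whose four-membered ring consists of C2, C5, C9 and O8. In both members the new bonds are C5-C2 and C9-O8, while C5-C9 drops to a single bond and C2-O8 drops to a single bond. The changed group stands directly on C5 on both sides: on the left-hand side at one end of the ketene unit, on the right-hand side on a ring carbon.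

Which member has the lower, that is the more negative, reaction energy is said only for differences above 1.0 kcal/mol; either member's reaction energy is a difference between the separate, relaxed molecules of the two sides: right-hand side less left-hand side; the same structures, those optimised in the gas phase, are used in both media; the level B3LYP-D3(BJ)/def2-SVP and electronic energy are common to the four reaction energies.

In the gas phase the fluoro member shows a reaction energy of -44.5 kcal/mol, the methyl member one of -34.4 kcal/mol; the fluoro member's reaction energy is the lower of the two, by 10.1 kcal/mol.

The reaction energies in a conductor-like polarizable continuum model of acetonitrile are -44.8 kcal/mol (the fluoro member) and -34.9 kcal/mol (the methyl member); the fluoro member's reaction energy is the lower of the two, by 9.9 kcal/mol.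

The difference, the methyl member's reaction energy less the fluoro member's, is itself a reaction energy: that of a formal exchange, the methyl member's reaction run forwards and the fluoro member's run backwards.

The fluoro member's reaction energy shifts by -0.3 kcal/mol between the gas phase and the conductor-like model of acetonitrile; the methyl member's shifts by -0.5 kcal/mol: the difference goes from +10.1 kcal/mol to +9.9 kcal/mol, a change of 0.2 kcal/mol.

In this class, where 461 pairs of 357 reactions are counted, this change of medium shifts a reaction energy by 0.5 kcal/mol and the difference within a pair by 0.3 kcal/mol, median sizes; in eight pairs out of ten the difference changes by at most 0.8 kcal/mol; a lower member can be named in the gas phase in 393 pairs: in the conductor-like model of acetonitrile the same member is lower in 383, the other in none, and the call is too close in 10; this pair was itself counted.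

For a pair of the class that was not counted, estimate the difference in the conductor-like model of acetonitrile by the one in the gas phase; eight times out of ten the two lie within 0.8 kcal/mol; in 383 of the 393 ranked pairs the lower member stays the same; for a single reaction energy the median shift is 0.5 kcal/mol, above the difference's 0.3 kcal/mol yet under two times that; agreement between the two settings is counted; the accuracy of the continuum model is a separate matter.

Held against that rule, this pair's difference changes by 0.2 kcal/mol, within the rule's 0.8 kcal/mol; the fluoro member stays the lower member, in the gas phase and in the conductor-like model of acetonitrile.

How often such an estimate holds was counted on some computed cases of the class; for further cases it may hold less often.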